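`CN(C)C(=O)c1cccc([C:3]2=[CH:5][C:10](=[O:6])[C:9](=[O:1])[O:4]2)c1`

I start with what is drawn. The reactant holds a five-membered ring with one oxygen in it. C3 is a ring carbon and carries the aryl ring, and that aryl ring bears a dimethylamide group in the meta position. C3 is double-bonded to C5, a ring carbon with one hydrogen. C10 carries the carbonyl oxygen O6. C9 carries the carbonyl oxygen O1 and sits between C10 and the ring oxygen O4. So two carbonyl groups stand side by side.

Now the step itself: `CN(C)C(=O)c1cccc([C:3]2=[CH:5][C:10](=[O:6])[C:9](=[O:1])[O:4]2)c1>>CN(C)C(=O)c1cccc([C:3]([CH:5]=[C:10]=[O:6])=[O:4])c1.[C-:9]#[O+:1]`.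

As drawn, from left to right, this step is a loss of carbon monoxide from a furan-2,3-dione to an alpha-oxoketene.

I follow the atoms. O4-C9 breaks. C9-C10 breaks. C9 leaves with O1 as carbon monoxide, and C9-O1 rises to a triple bond. O4-C3 rises to a double bond. C5-C3 drops to a single bond. C10-C5 rises to a double bond.

What should this cost? The forecaster reasoned that two adjacent carbonyl groups in a five-membered ring would make this fragmentation accessible. It thought that the stability of carbon monoxide would pay back part of the cost of the two broken bonds. The forecaster expected the products to lie above the dione in electronic energy.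

I turn to the calculation now. The level is ωB97M-V/def2-TZVP//B3LYP-D3(BJ)/def2-SVP in the gas phase and the energies are given in electronic energy, unless something else is named; a barrier is counted from the reactant at its lowest located minimum. For the saddle point of this step, the calculation finds a barrier in electronic energy above the reactant at its lowest located minimum at ωB97M-V/def2-TZVP//B3LYP-D3(BJ)/def2-SVP in the gas phase that comes to 27.9 kcal/mol. Concerning the height, the blind forecast of 32.0 kcal/mol for the barrier in electronic energy above the reactant at its lowest located minimum at ωB97M-V/def2-TZVP//B3LYP-D3(BJ)/def2-SVP in the gas phase lies 4.1 kcal/mol over the calculated value.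

Next I keep every geometry and change the method alone. With the saddle point and the minima on both sides kept as optimised at B3LYP-D3(BJ)/def2-SVP, the barrier in electronic energy above the reactant at its lowest located minimum in the gas phase comes to 28.2 kcal/mol at B3LYP-D3(BJ)/def2-SVP, 29.1 kcal/mol at M06-2X/def2-TZVP, 34.5 kcal/mol at PBE0-D3(BJ)/def2-SVP, 32.8 kcal/mol at ωB97X-D/def2-SVP and 27.9 kcal/mol at ωB97M-V/def2-TZVP. I set each method against the one that made the geometries, one at a time. Going from B3LYP-D3(BJ)/def2-SVP to M06-2X/def2-TZVP//B3LYP-D3(BJ)/def2-SVP, in electronic energy in the gas phase, moves the barrier, counted from the reactant at its lowest located minimum, by 0.9 kcal/mol, which counts as about the same. Going from B3LYP-D3(BJ)/def2-SVP to ωB97X-D/def2-SVP//B3LYP-D3(BJ)/def2-SVP, in electronic energy in the gas phase, raises the barrier, counted from the reactant at its lowest located minimum, by 4.6 kcal/mol. Going from B3LYP-D3(BJ)/def2-SVP to PBE0-D3(BJ)/def2-SVP//B3LYP-D3(BJ)/def2-SVP, in electronic energy in the gas phase, raises the barrier, counted from the reactant at its lowest located minimum, by 6.3 kcal/mol.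

Now I go to where the step leads. I take a 12.1 kcal/mol reaction energy in electronic energy between the minima at the two ends of the path at ωB97M-V/def2-TZVP//B3LYP-D3(BJ)/def2-SVP in the gas phase. I note an 18.9 kcal/mol reaction energy in electronic energy between the minima at the two ends of the path at B3LYP-D3(BJ)/def2-SVP in the gas phase. The final figure is a 14.0 kcal/mol reaction energy in electronic energy between the separate, relaxed molecules of the two sides at ωB97M-V/def2-TZVP//B3LYP-D3(BJ)/def2-SVP in the gas phase. The blind forecast of 8.0 kcal/mol for the reaction energy in electronic energy between the separate, relaxed molecules of the two sides at ωB97M-V/def2-TZVP//B3LYP-D3(BJ)/def2-SVP in the gas phase lies 6.0 kcal/mol under the calculated value.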